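`CCC(=O)[N-:1][N+:8](C)=[CH2:3].FC(F)(F)[C:6]#[CH:9]>>CCC(=O)[N:1]1[N:8](C)[CH2:3][C:6](C(F)(F)F)=[CH:9]1`

`CCC(=O)[N-:1][N+:8](C)=[CH2:3].C[C:6]#[CH:9]>>CCC(=O)[N:1]1[N:8](C)[CH2:3][C:6](C)=[CH:9]1`

Taken from left to right as drawn, each of the two reactions is a 1,3-dipolar cycloaddition of an azomethine imine to an alkyne.

The one change between the two reactions is the group on C6: the trifluoromethyl member has a trifluoromethyl group there, the methyl member a methyl group. On the left-hand side of each reaction stand two separate molecules. One, identical in both members, is the azomethine imine: N1 bears a propanoyl group and a formal negative charge, N8 bears a methyl group and a formal positive charge, and N8 is double-bonded to the methylene carbon C3. The other is a terminal alkyne, in which C6 and C9 share a triple bond, C9 carries hydrogen and C6 carries the varied group. On the right-hand side stands one neutral molecule, a five-membered ring of N1, N8, C3, C6 and C9. This side has two bonds that the left-hand side lacks, C3-C6 and N1-C9. The C3-N8 double bond drops to a single bond, C6-C9 is a double bond in place of a triple bond, and the formal charges on N1 and N8 are gone. In both members the varied group sits directly on C6 on each side: an alkyne carbon on the left, a ring carbon on the right, and in both cases an atom whose bonds change.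

Lower means more negative or less positive, and a lower member is named only where the two differ by more than 1.0 kcal/mol; for both members the reaction energy is taken between the separate, relaxed molecules of the two sides, right-hand side less left-hand side; the four numbers rest on the structures optimised in the gas phase; the reaction energies compared are electronic ones, from the single level B3LYP-D3(BJ)/def2-SVP. In the gas phase, -73.3 kcal/mol is computed as the reaction energy of the trifluoromethyl member, -61.2 kcal/mol as that of the methyl member: a difference of 12.1 kcal/mol, and the trifluoromethyl member lies lower. In a conductor-like polarizable continuum model of toluene the trifluoromethyl member shows a reaction energy of -71.3 kcal/mol, the methyl member one of -59.3 kcal/mol: a difference of 12.0 kcal/mol, and the trifluoromethyl member lies lower. Subtracting the trifluoromethyl member's reaction energy from the methyl member's gives the energy of a formal exchange: the methyl member's reaction forwards, the trifluoromethyl member's backwards. The shifts from the gas phase to the conductor-like model of toluene are +2.0 kcal/mol (the trifluoromethyl member) and +1.9 kcal/mol (the methyl member); that takes the difference from +12.1 kcal/mol to +12.0 kcal/mol: a change of 0.1 kcal/mol. From 257 reactions of this class 263 pairs were formed and counted: the median sizes are 3.1 kcal/mol for the shift of a reaction energy and 0.3 kcal/mol for the change of a difference; in eight pairs out of ten the change stays at 0.7 kcal/mol or less; a lower member is named in the gas phase in 197 pairs; in the conductor-like model of toluene that member stays lower in 191, gives way in none, and the call is too close in 6; the pairs counted for the class include this pair. On a further pair from this class, carry the difference in the gas phase over unchanged; eight times out of ten the difference in the conductor-like model of toluene lies within 0.7 kcal/mol of that; the lower member stays the lower in 191 of 197 pairs that can be ranked; one reaction energy alone shifts by 3.1 kcal/mol in the median, at least double the 0.3 kcal/mol of a difference; the accuracy of the continuum model is not what these counts test. Held against that rule, this pair's difference changes by 0.1 kcal/mol, within the rule's 0.7 kcal/mol; the ranking is the same both times: the trifluoromethyl member lies lower in the gas phase and in the conductor-like model of toluene.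

How often such an estimate holds was counted on some computed cases of the class; for further cases it may hold less often.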